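Bonds to make and break in `C[S@@:2](=O)[O:3][CH2:4][C:7](C(F)F)=[CH2:9]>>C[S@:2](=O)([CH2:9][C:7](C(F)F)=[CH2:4])=[O:3]`: C9-S2 has to form, C4-O3 has to break.

As drawn, from left to right, this step is a [2,3] rearrangement of an allyl sulfinate to an allyl sulfone.

Reading the left side: S2 carries the methyl group, a second oxygen and O3. O3 is bonded to the methylene C4, and C4 is joined to C7, which bears the difluoromethyl group and the double bond to the methylene end C9. On the right side, S2 has C9 as its new neighbour and two oxygens drawn double, and the double bond lies between C7 and C4. So C7-C4 rises to a double bond, C9-C7 drops to a single bond, and O3-S2 gains double-bond character. At the saddle point the reacting atoms S2, O3, C4, C7 and C9 form a ring of five atoms.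

Note for later: the saddle point and the minima on both sides were optimised at B3LYP-D3(BJ)/def2-SVP in the gas phase, and every other level here is a single point on those geometries. How high does the saddle point stand over the reactant at each level? Where does the product come out against the reactant? And how far does each level's barrier stand from the one at the geometry's own level?

Convention for all that comes below: here the level is B3LYP-D3(BJ)/def2-SVP in the gas phase, energies are told in electronic energy and a barrier is measured from the reactant at its lowest located minimum, save where something else is named.

The geometry's own level carries a barrier that comes to 34.7 kcal/mol above the reactant at its lowest located minimum, in electronic energy at B3LYP-D3(BJ)/def2-SVP in the gas phase. With the dispersion term switched off, the calculation has a barrier that comes to 35.8 kcal/mol above the reactant at its lowest located minimum, in electronic energy at B3LYP/def2-SVP//B3LYP-D3(BJ)/def2-SVP in the gas phase. Turning to the other basis set, I note a barrier that comes to 28.0 kcal/mol above the reactant at its lowest located minimum, in electronic energy at B3LYP-D3(BJ)/def2-TZVP//B3LYP-D3(BJ)/def2-SVP in the gas phase. Two further functionals on that basis set remain, and the first of them has a barrier that comes to 35.7 kcal/mol above the reactant at its lowest located minimum, in electronic energy at M06-2X/def2-TZVP//B3LYP-D3(BJ)/def2-SVP in the gas phase. The second comes with a barrier that comes to 34.2 kcal/mol above the reactant at its lowest located minimum, in electronic energy at ωB97M-V/def2-TZVP//B3LYP-D3(BJ)/def2-SVP in the gas phase.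

Now the product, in the same order of levels. The geometry's own level carries a reaction energy that comes to 1.8 kcal/mol between the reactant and the product, each at its lowest located minimum, in electronic energy at B3LYP-D3(BJ)/def2-SVP in the gas phase. With the dispersion term switched off, there is a reaction energy that comes to 3.1 kcal/mol between the reactant and the product, each at its lowest located minimum, in electronic energy at B3LYP/def2-SVP//B3LYP-D3(BJ)/def2-SVP in the gas phase. The other basis set brings a reaction energy that comes to -12.9 kcal/mol between the reactant and the product, each at its lowest located minimum, in electronic energy at B3LYP-D3(BJ)/def2-TZVP//B3LYP-D3(BJ)/def2-SVP in the gas phase. Next stands a reaction energy that comes to -11.1 kcal/mol between the reactant and the product, each at its lowest located minimum, in electronic energy at M06-2X/def2-TZVP//B3LYP-D3(BJ)/def2-SVP in the gas phase. The final entry is a reaction energy that comes to -13.4 kcal/mol between the reactant and the product, each at its lowest located minimum, in electronic energy at ωB97M-V/def2-TZVP//B3LYP-D3(BJ)/def2-SVP in the gas phase.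

Back to the barrier, each level set against the geometry's own. For the dispersion term, at B3LYP-D3(BJ)/def2-SVP, in electronic energy, the D3(BJ) dispersion term lowers the barrier, counted from the reactant at its lowest located minimum, by 1.1 kcal/mol. For the basis set, going from B3LYP-D3(BJ)/def2-SVP to B3LYP-D3(BJ)/def2-TZVP//B3LYP-D3(BJ)/def2-SVP, in electronic energy in the gas phase, lowers the barrier, counted from the reactant at its lowest located minimum, by 6.7 kcal/mol. Of the two further functionals, going from B3LYP-D3(BJ)/def2-SVP to M06-2X/def2-TZVP//B3LYP-D3(BJ)/def2-SVP, in electronic energy in the gas phase, moves the barrier, counted from the reactant at its lowest located minimum, by 1.0 kcal/mol: the two values count as about the same. To close the set, going from B3LYP-D3(BJ)/def2-SVP to ωB97M-V/def2-TZVP//B3LYP-D3(BJ)/def2-SVP, in electronic energy in the gas phase, moves the barrier, counted from the reactant at its lowest located minimum, by 0.5 kcal/mol: the two values count as about the same.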